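Here is my step: `COc1ccc([C:7](CSC(=S)N2CCOCC2)=[O:2])cc1.[IrH+:5]<-1<-2<-3<-4<-5(<-[c]6(C)[c-]4([c]3(C)[c]2(C)[c]16C)C)[N:4](S(=O)(C)=O)CC[NH2:3]5>>COc1ccc([C@@H:7](CSC(=S)N2CCOCC2)[OH:2])cc1.[Ir+:5]<-1<-2<-3<-45(<-[c]6(C)[c]1(C)[c]2(C)[c]3([c-]64C)C)[N:4](CC[NH:3]5)S(=O)(C)=O`. By the drawing, C7-H5 and O2-H3 form, and Ir5-H5 and N3-H3 break. The step is the reduction of a carbonyl group by an iridium hydride and the amine bound beside it. I read the metal first. Ir5 holds H5, N3 and N4, and an ethylene bridge joins N3 to N4. The ligands of Ir5 at the start include pentamethylcyclopentadienyl and a mesylated ethylenediamine. H3 sits on N3, and O2 sits on C7. The origin of energies and coordinates is OrbMol v2 (a neural network potential). I note the bookkeeping. The charges drawn on the metal and on its ring cancel, and the complex is neutral. The two molecules make up a single complex at the start and at the end. In the arrangement computed, the aromatic ring on C7 faces the ring ligand of Ir5.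

The forecaster had the structures, the type of step, the method and a remark on the start, and no number. The forecaster pictured one concerted delivery outside the coordination sphere, with the carbonyl never attaching to Ir5, H3 already hydrogen-bonded to O2, and H5 crossing to C7 in the same ring-like arrangement. It took hydride transfer to lead, with the proton following late and without a separate barrier of its own. It reasoned that the electron-rich ring ligand made Ir5-H5 strongly hydridic, while the mesyl group on N4 drained the metal yet helped the unsaturated product, as N4 could donate to Ir5 while relaxing. It credited the aromatic ring on C7 with a stabilising attraction to the ring ligand, which eased the saddle a little. It judged that methoxy donation made C7 less electrophilic, that the thio-substituted methylene offset part of this by inductive withdrawal, and that a low barrier from a hydrogen-bonded start remained. It put the overall energy a little uphill, as carbonyl-aryl conjugation was lost and the hydride was traded for an unsaturated amido species, though the alcohol stayed hydrogen-bonded to that species and recovered much of the cost. From that near balance it placed the saddle early to central, with H5 still far from C7 and only a little stretched from Ir5.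

Now I open the calculation. OrbMol v2 aims to copy ωB97M-V/def2-TZVPD, and a small network taught at this level on like steps corrected its electronic energies. I take the energies first. Barriers count from the starting minimum, in gas-phase electronic energy. My step has a 22.6 kcal/mol barrier. The start is one located arrangement of the partners, in one conformer, which need not be the lowest. I set the forecast beside it. For the barrier the forecast was 10.0 kcal/mol, 12.6 kcal/mol too low. The step ends 1.6 kcal/mol above its start. The forecast of 3.0 kcal/mol for end minus start was 1.4 kcal/mol too high. Turning around, I find an activation barrier of 21.0 kcal/mol for the way back. Zero-point energy is left out of the electronic energies.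

Now the lengths. I check the departing hydride. In the first minimum Ir5-H5 is 1.60 Å, at the saddle point 1.95 Å. On Ir5-H5 at the transition state the forecaster gave 1.75 Å, which is 0.20 Å too short. I move to its new partner. At the transition state C7-H5 is 1.28 Å, in the second minimum 1.10 Å. The forecast of 1.60 Å for C7-H5 at the saddle point proved 0.32 Å too long. I follow H3 next. N3-H3 goes from 1.02 Å in the first minimum to 1.12 Å at the saddle. In the second minimum O2-H3 measures 0.98 Å. The saddle-point length of O2-H3 is left out, as the method fixes it less well. I picture the whole saddle. At the transition state the hydride lies nearer to carbon than to the metal but still bridges both, and the proton is on the move. The angle Ir5-H5-C7 measures 146° at the saddle point. The angle N3-H3-O2 is 162° at the saddle. I turn to the carbonyl. At the saddle point O2-C7 measures 1.31 Å; it is 1.22 Å in the first minimum and 1.41 Å in the second minimum. I finish with the chelate. At the saddle point Ir5-N3 reads 2.11 Å; it is 2.14 Å in the first minimum and 1.99 Å in the second minimum. Ir5-N4 goes from 2.13 Å in the first minimum to 2.10 Å at the saddle point and to 2.01 Å in the second minimum. I add one last line to my notes. Only this one step of the cycle was calculated.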